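The forecaster could see the structures and the bonds that change, and could see no number of the calculation. The reaction as drawn is `C/[CH:7]=[CH:6]\[CH:9]=[CH2:1].CC/[CH:4]=[N:3]/C>>CC[C@H:4]1[CH2:1][CH:9]=[CH:6][C@H:7](C)[N:3]1C`. As drawn, from left to right, this step is a hetero-Diels-Alder reaction of a diene with a heterodienophile. Partner A is `[CH2:1]=[CH:9]/[CH:6]=[CH:7]\C`, which bears C1, C6, C7 and C9, and partner B is `CC/[CH:4]=[N:3]/C`, which bears N3 and C4. In partner A, C1 is an unsubstituted methylene end and C7 carries a methyl group. In partner B, C4 carries an ethyl group, N3 carries a methyl group, and a double bond joins the two atoms. Each end of the diene meets one end of that double bond: C1 meets C4, and C7 meets N3. Two bonds form, C1-C4 and C7-N3, and a six-membered ring closes. C9-C6 rises to a double bond, C1-C9 and C6-C7 each drop to a single bond, and C4-N3 drops to a single bond.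

From these structures the forecaster reasoned that C1-C4 would be the natural pairing of an electron-rich diene end with an electrophilic imine carbon. It expected that bond to be the shorter one at the transition state. C7-N3 should be longer, because the methyl groups on both of its atoms would stand in the way. The forecaster concluded that the transition state would be central. Partner B should offer little polarization to help, with no electron-withdrawing group on C4 or N3. The forecaster thought that the diene would pay a price to reach its reactive arrangement. It expected a barrier above that of the carbon-only parent, because the carbon-nitrogen bond would form reluctantly.

The computed saddle point is endo, and its reacting atoms form a ring of six atoms. The new carbon-carbon contact comes out with C1-C4 at 2.19 Å at the transition state. The forecast of 2.15 Å for C1-C4 proved 0.04 Å too short, which counts as a hit. The contact to nitrogen has C7-N3 at 2.15 Å. The forecast of 2.40 Å for C7-N3 proved 0.25 Å too long. The closed ring has C1-C4 at 1.54 Å at the product end of the path and C7-N3 at 1.46 Å.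

Charges are IAO charges and bond orders are Wiberg bond orders in the IAO basis, at B3LYP-D3(BJ)/def2-SVP. The next question is how far each bond has come. The bond order of C1-C4 at the transition state, 0.39, and that of C7-N3, 0.40, are about the same. C1-C4 has made 39% of its change in bond order at the transition state, and C7-N3 has made 40% of its change in bond order. On average the two forming bonds stand at 39% of their change in bond order, alongside a synchronicity of 0.99 at the transition state. At the transition state, C7-N3 and C1-C4 are about equally far along. Inside partner A the saddle point has a bond order of 1.43 for C9-C6 at the transition state, a bond order of 1.44 for C1-C9 and a bond order of 1.40 for C6-C7. The double bond of partner B stands at a bond order of 1.50 for C4-N3. The blind forecast that the transition state would be central does not hold: this is an early transition state. The path has a single stage.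

Charge also moves between the two molecules: partner A has given up 0.03 e of charge at the transition state, and partner B has taken up 0.03 e of charge at the transition state. On the frontier orbitals of the separate partners, the gap from the HOMO of partner A to the LUMO of partner B at B3LYP-D3(BJ)/def2-SVP, 6.3 eV, is larger than the gap from the HOMO of partner B to the LUMO of partner A at B3LYP-D3(BJ)/def2-SVP, 5.9 eV.

The energies come next. The setting, unless another is named: electronic energy, ωB97M-V/def2-TZVP//B3LYP-D3(BJ)/def2-SVP, the gas phase, with a barrier measured from the separated molecules. The saddle point can be split into its two distorted partners. The 33.9 kcal/mol of electronic energy to distort partner A, the 13.3 kcal/mol of electronic energy to distort partner B and the electronic interaction energy of -18.0 kcal/mol between them add up to the barrier of 29.2 kcal/mol in electronic energy above the separated molecules at B3LYP-D3(BJ)/def2-SVP in the gas phase. A continuum medium can then replace the vacuum. At B3LYP-D3(BJ)/def2-SVP, in electronic energy, a conductor-like polarizable continuum model of acetonitrile in place of the gas phase raises the barrier, counted from the separated molecules, by 1.6 kcal/mol. For the other solvent, at B3LYP-D3(BJ)/def2-SVP, in electronic energy, a conductor-like polarizable continuum model of toluene in place of the gas phase moves the barrier, counted from the separated molecules, by 0.9 kcal/mol: the two values count as about the same. Over the whole step the calculation gives a -32.2 kcal/mol reaction energy in electronic energy between the separate, relaxed molecules of the two sides at ωB97M-V/def2-TZVP//B3LYP-D3(BJ)/def2-SVP in the gas phase. Last comes the barrier itself, across the methods applied to the same structures. The barrier in electronic energy above the separated molecules in the gas phase, always with the saddle point and the minima on both sides as optimised at B3LYP-D3(BJ)/def2-SVP, comes to 29.2 kcal/mol at B3LYP-D3(BJ)/def2-SVP, 31.3 kcal/mol at M06-2X/6-31G(d), 27.9 kcal/mol at PBE0-D3(BJ)/def2-SVP, 33.1 kcal/mol at ωB97X-D/def2-SVP and 35.6 kcal/mol at ωB97M-V/def2-TZVP. The blind forecast of 30.0 kcal/mol for the barrier in electronic energy above the separated molecules at ωB97M-V/def2-TZVP//B3LYP-D3(BJ)/def2-SVP in the gas phase proved 5.6 kcal/mol too low.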